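Nothing is taken on trust here, so begin at the reactant end, where every bond still stands as drawn. One molecule is `[N-:5]=[N+:1]=[O:7]`, a chain of three atoms with N1 in the middle, N5 at one end and O7 at the other. The other molecule is `CC[C:2](C(=O)OC)=[CH2:6]`, whose double bond joins C2 and C6. C2 bears the ethyl group and the ester group; C6 is a methylene end. The product is `CC[C@:2]1(C(=O)OC)[O:7][N:1]=[N:5][CH2:6]1`, a ring of five atoms as drawn.

What must happen to get from one drawing to the other? O7-C2 forms and N5-C6 forms. C2-C6 drops to a single bond, and O7-N1 drops to a single bond. At the transition state the reacting atoms form a ring of five atoms.

That much the drawings give. What they leave open is this: how many stages does the path have, where on it does the transition state lie, how long are the two new bonds there, which of them has come further, and how high is the barrier?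

Any talk of how much of a bond exists needs a definition, and here bond orders are Wiberg bond orders in the IAO basis and charges are IAO charges. Any energy needs a reference, and here barriers are counted from the complex of the two partners; unless something else is named they are given in electronic energy, in the gas phase, at B3LYP-D3(BJ)/def2-SVP.

On the number of stages, the calculation finds that the path runs in one stage.

Now walk along the path. The thing to look at is the pair of contacts at the two ends of the three-atom chain, oxygen to the substituted carbon and nitrogen to the methylene end. On the way up, 24% into the stretch of the path in which the bonds change, the electronic energy at B3LYP-D3(BJ)/def2-SVP in the gas phase stands at 22.5 kcal/mol above the complex of the two partners; O7-C2 is 2.32 Å long (bond order 0.13), N5-C6 is 2.16 Å long (0.22).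

Where is the top? According to the computed path, the transition state comes at 45% of the stretch of the path in which the bonds change. How does that place look when counted in bond changes? Here judged by how far the bond changes have come, the transition state is central.

The same two contacts are worth a second look close to that place. There, 49% into the stretch of the path in which the bonds change, the electronic energy at B3LYP-D3(BJ)/def2-SVP in the gas phase stands at 26.6 kcal/mol above the complex of the two partners; O7-C2 is 2.12 Å long (bond order 0.32), N5-C6 is 1.87 Å long (0.55).

Which of the two new bonds has come further at the saddle point itself? In the optimised structure, N5-C6 is further along than O7-C2 at the transition state. Each bond also has its own mark on the path: N5-C6 reaches half of its change at 45% of the stretch of the path in which the bonds change, and O7-C2 reaches half of its change at 62% of that stretch.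

That leaves the height. The path's own top corresponds to a barrier of 26.9 kcal/mol in electronic energy above the complex of the two partners at B3LYP-D3(BJ)/def2-SVP in the gas phase. A sceptic asks for a second opinion on the same geometries, and it comes out as a barrier of 31.4 kcal/mol in electronic energy above the complex of the two partners at ωB97M-V/def2-TZVP//B3LYP-D3(BJ)/def2-SVP in the gas phase.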